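In `COC(=O)[N-:3][N+:2](C)=[CH2:4].CO[CH:7]=[CH2:8]>>COC(=O)[N:3]1[N:2](C)[CH2:4][CH2:8][C@H:7]1OC`, which bonds are made and broken between the labelled atoms, what is each molecule on the two sides, and where does this step stand in its class?

The step drawn here, read from left to right, is a 1,3-dipolar cycloaddition of an azomethine imine to an alkene.

Two bonds form, C4-C8 and N3-C7, and none breaks; C4-N2 drops to a single bond and C8-C7 drops to a single bond. The azomethine imine `[CH2:4]=[N+:2](C)[N-:3]C(=O)OC` has N2 at its centre: N2 carries a methyl group and the formal positive charge, and it is double-bonded to the methylene carbon C4. N3, bonded to N2, carries the formal negative charge and a methoxycarbonyl group. The alkene `[CH2:8]=[CH:7]OC` is methyl vinyl ether, with its methoxy group on C7 and with C8 as the methylene end. Each new bond joins an end of the dipole to an end of the alkene: C4 meets the methylene end C8, and N3 meets the methoxy-bearing C7. The product `COC(=O)[N:3]1[C@H:7](OC)[CH2:8][CH2:4][N:2]1C` is a neutral pyrazolidine, a five-membered ring with two adjacent nitrogens. In it, N2 and N3 have lost their formal charges and keep their methyl and methoxycarbonyl groups. C7 bears the methoxy group and one hydrogen and is the stereocentre of the ring, while C4 and C8 are both methylene carbons.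

Reaction energies are differences between the separate, relaxed molecules of the two sides; electronic energies in the gas phase are used throughout; one set of geometries, optimised at B3LYP-D3(BJ)/def2-SVP, serves both levels.

For this step the calculation gives a reaction energy of -51.8 kcal/mol at B3LYP-D3(BJ)/def2-SVP and of -43.1 kcal/mol at B3LYP-D3(BJ)/def2-TZVP; the shift is +8.7 kcal/mol.

Among the 238 steps counted for this class, the shift has its median at +8.8 kcal/mol; +8.0 kcal/mol to +10.1 kcal/mol holds eight of ten; among those counted, this step lies inside that span.

For a further step of this class, its reaction energy at B3LYP-D3(BJ)/def2-SVP plus 8.8 kcal/mol stands for the one at B3LYP-D3(BJ)/def2-TZVP; 1.3 kcal/mol is the margin, that span's farthest reach from its median; such a margin covers the move from one level to the other and says nothing of the error left at the second.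

Worked on this step, -51.8 kcal/mol plus 8.8 kcal/mol makes -43.0 kcal/mol; the value computed at B3LYP-D3(BJ)/def2-TZVP is -43.1 kcal/mol; the difference, 0.1 kcal/mol, is inside the margin. B3LYP-D3(BJ)/def2-TZVP puts this step's reaction energy too high: on the same geometries ωB97M-V/def2-TZVP gives -54.4 kcal/mol.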